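`N#C/[CH:5]=[CH:3]\[O:4][CH2:8][CH:7]=[CH2:6]`

Bonds to make and break: C5-C6 forms and O4-C8 breaks, in the same step. Now the skeleton, written out so I can redraw it from memory.

The reactant is `N#C/[CH:5]=[CH:3]\[O:4][CH2:8][CH:7]=[CH2:6]`. Leaving the cyano group aside, it is one open chain of six atoms, running C5, C3, O4, C8, C7, C6. O4 is an ether oxygen with two carbon neighbours. On one side stands C3, which carries one hydrogen and is double-bonded to C5. C5 carries one hydrogen and the cyano group, and the cyano group and O4 are drawn on the same side of that double bond. On the other side of the oxygen stands C8, a methylene, joined to C7, which carries one hydrogen and is double-bonded to C6, a methylene end. The chain has no other substituent.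

Remaining bookkeeping: C3-O4 rises to a double bond, C5-C3 drops to a single bond, C8-C7 rises to a double bond, and C7-C6 drops to a single bond. At the transition state the reacting atoms form a ring of six atoms, in a boat shape.

The product is `N#C[C@H:5]([CH2:6][CH:7]=[CH2:8])[CH:3]=[O:4]`, an open chain again, with nothing added or lost. C3 keeps its hydrogen and, with O4, is now an aldehyde group. C5 keeps its hydrogen and its cyano group, and its other two neighbours are that aldehyde carbon and C6, which makes four different groups, drawn in one configuration. The three-carbon unit has moved from the oxygen to C5 with its ends swapped: C6 is now the methylene attached to C5, and C7 is double-bonded to C8, the new methylene end. The carbon-nitrogen triple bond stays as drawn.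

For this reaction's class there is a card, counted over 53 reactions that we computed ourselves; as drawn, each is a Claisen-type [3,3]-sigmatropic rearrangement of an allyl vinyl or allyl aryl ether, sulfide or amine, and each has a path that joins its two ends; all of them are computed here along the path that passes through a boat-shaped saddle point, start from a 1-substituted allyl vinyl ether, and vary in the (Z) group on the end carbon of the vinyl part. Energies are electronic energies at ωB97M-V/def2-TZVP//B3LYP-D3(BJ)/def2-SVP in the gas phase; a barrier counts from the minimum at the reactant end of the path. The card's barriers have a median of 32.7 kcal/mol; eight of ten lie between 32.0 kcal/mol and 36.2 kcal/mol. As an estimate for a member left out, the median of the others has a mean absolute error of 1.3 kcal/mol; for 81% of the members it lies within two kcal/mol. The card's estimate for this reaction, made without it, comes to 32.7 kcal/mol. The calculation gives a barrier of 35.8 kcal/mol. Among the card's barriers this one lies inside the span that holds eight of ten. The estimate came out 3.1 kcal/mol too low, a miss larger than the card's mean error of 1.3 kcal/mol. At the saddle point, C5-C6: between 2.45 Å and 2.57 Å in eight of ten of the card's reactions, 2.51 Å by the card's estimate, 2.48 Å in the calculation; O4-C8: between 2.02 Å and 2.11 Å in eight of ten of the card's reactions, 2.08 Å by the card's estimate, 2.12 Å in the calculation. By how far its bonds have changed, this is a central transition state.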